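`[N-:6]=[N+:4]=[O:5].CN(C)C(=O)[CH:8]=[CH2:1]>>CN(C)C(=O)[C@H:8]1[O:5][N:4]=[N:6][CH2:1]1`

`[N-:6]=[N+:4]=[O:5].C1CC1[CH:8]=[CH2:1]>>C1CC1[C@@H:8]1[O:5][N:4]=[N:6][CH2:1]1`

As drawn, from left to right, either reaction is a 1,3-dipolar cycloaddition of nitrous oxide to an alkene.

Same in the dimethylcarbamoyl member and the cyclopropyl member: one molecule is nitrous oxide, an open chain N6, N4, O5, with a formal positive charge on the central N4 and a formal negative charge on the end atom N6. The other molecule is a terminal alkene in both, with C1 as its methylene end and C8 as the carbon bearing one hydrogen and one group. Two bonds form, O5-C8 and N6-C1, so the oxygen end of the chain goes to C8 and the nitrogen end to C1. C8-C1 drops to a single bond and O5-N4 drops to a single bond, while N6-N4 is drawn double on both sides of the arrow. The one change between the members is the group on C8. In the dimethylcarbamoyl member, C8 is bonded to a carbonyl carbon whose nitrogen carries two methyl groups; in the cyclopropyl member, C8 is bonded to one carbon of a three-membered carbon ring. So the group sits directly on an atom that receives a new bond, and nothing inside it changes as drawn. Each product is a neutral ring of five atoms, running C8, O5, N4, N6, C1, with the group on C8.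

The numbers compared are electronic energies in the gas phase; the energies at both levels rest on the geometries optimised at B3LYP-D3(BJ)/def2-SVP; no lower barrier is named where the two lie within 1.0 kcal/mol; either member's barrier starts from the separated molecules.

At B3LYP-D3(BJ)/def2-SVP one finds a barrier of 21.1 kcal/mol for the dimethylcarbamoyl member and of 22.4 kcal/mol for the cyclopropyl member; between the two lies a gap of 1.3 kcal/mol, the dimethylcarbamoyl member being the lower.

The barriers at ωB97M-V/def2-TZVP are 26.7 kcal/mol for the dimethylcarbamoyl member and 27.8 kcal/mol for the cyclopropyl member; the gap is 1.1 kcal/mol, and the lower barrier is the dimethylcarbamoyl member's.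

From B3LYP-D3(BJ)/def2-SVP to ωB97M-V/def2-TZVP the dimethylcarbamoyl member's barrier moves by +5.6 kcal/mol and the cyclopropyl member's by +5.4 kcal/mol: the gap (the cyclopropyl member's barrier less the dimethylcarbamoyl member's) goes from +1.3 kcal/mol to +1.1 kcal/mol and so moves by 0.2 kcal/mol.

Over 107 counted pairs, made of 124 reactions of this class, the sizes of the moves have these medians: 5.3 kcal/mol for a barrier, 0.4 kcal/mol for a gap; for eight of ten gaps the move is 1.1 kcal/mol or less; where the gap is called at B3LYP-D3(BJ)/def2-SVP, in 56 pairs, the order holds at ωB97M-V/def2-TZVP in 44, turns in none and is too close to call in 12; this pair is one of those counted.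

Should a further pair of this class come up, the gap at ωB97M-V/def2-TZVP is usually found within 1.1 kcal/mol of the gap at B3LYP-D3(BJ)/def2-SVP; a barrier by itself moves by 5.3 kcal/mol in the median, at least twice as far as a gap (0.4 kcal/mol); none of these numbers says how accurate either level is.

With 0.2 kcal/mol, the move of this pair's gap lies within the allowance of 1.1 kcal/mol; the dimethylcarbamoyl member has the lower barrier at B3LYP-D3(BJ)/def2-SVP and at ωB97M-V/def2-TZVP alike: the order holds.

How often such an estimate holds was counted on some computed cases of the class; for further cases it may hold less often.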